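`C/[CH:3]=[CH:8]/[CH:4]=[CH2:9].C=C[CH:6]=[O:5]>>C=C[C@H:6]1[CH2:9][CH:4]=[CH:8][C@H:3](C)[O:5]1`

`CO/[CH:3]=[CH:8]/[CH:4]=[CH2:9].C=C[CH:6]=[O:5]>>C=C[C@H:6]1[CH2:9][CH:4]=[CH:8][C@H:3](OC)[O:5]1`

The two reactions drawn here belong to one class: read from left to right, each is a hetero-Diels-Alder reaction of a diene with a heterodienophile.

Both the methyl member and the methoxy member use the same heterodienophile, propenal, whose reacting part is the C6-O5 carbonyl double bond. In each member the diene is a chain of four carbons running C3, C8, C4, C9, with double bonds at C8-C3 and C9-C4 and a single bond at C4-C8. The same two bonds form in both reactions: C9-C6 joins the methylene end of the diene to the carbonyl carbon, and C3-O5 joins the substituted end of the diene to the carbonyl oxygen. No bond breaks outright. C8-C3, C9-C4 and C6-O5 each drop to a single bond, and C4-C8 rises to a double bond. The one group that is changed stands on C3: a methyl group in the methyl member, and a methoxy group, attached through its oxygen, in the methoxy member. C3 is itself a reacting atom, one that gains a bond. Each product is a ring of six atoms, O5, C3, C8, C4, C9 and C6, with its one carbon-carbon double bond at C4-C8 and a vinyl group on C6. In the product of the methoxy member, C3 carries two oxygens, O5 and that of the methoxy group.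

A gap is called only where it is larger than 1.0 kcal/mol; a barrier means, for both members, the height above the separated molecules; both levels use one set of geometries, optimised at B3LYP-D3(BJ)/def2-SVP; the kind of energy and the medium stay the same throughout: electronic energy, in the gas phase. The members are compared by their exo transition states, and the endo ones are left out.

At B3LYP/def2-SVP one finds a barrier of 27.8 kcal/mol for the methyl member and of 25.3 kcal/mol for the methoxy member, a gap of 2.5 kcal/mol with the methoxy member as the lower.

At B3LYP-D3(BJ)/def2-SVP the calculation gives 20.5 kcal/mol for the methyl member and 18.1 kcal/mol for the methoxy member: the two lie 2.4 kcal/mol apart, and the methoxy member has the lower barrier.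

Set against B3LYP/def2-SVP, B3LYP-D3(BJ)/def2-SVP moves the methyl member's barrier by -7.3 kcal/mol and the methoxy member's by -7.2 kcal/mol: the gap (the methoxy member's barrier less the methyl member's) goes from -2.5 kcal/mol to -2.4 kcal/mol and so moves by 0.1 kcal/mol.

Taking the counted pairs of the class together, 509 pairs of 516 reactions, by size, the median move is 7.2 kcal/mol for a barrier and 0.3 kcal/mol for a gap, and eight gaps of ten move by 0.8 kcal/mol or less; of the 349 pairs whose gap is called at B3LYP/def2-SVP, the order at B3LYP-D3(BJ)/def2-SVP is the same in 322, the reverse in 2 and too close to call in 25; the count takes in this pair too.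

Where a further pair of the class comes in, the gap at B3LYP-D3(BJ)/def2-SVP is usually found within 0.8 kcal/mol of the gap at B3LYP/def2-SVP; the barriers themselves move at least twice as far: 7.2 kcal/mol in the median against 0.3 kcal/mol; how true either level is lies outside these numbers.

The gap of this pair moves by 0.1 kcal/mol, which lies within the 0.8 kcal/mol that covers eight cases of ten; the pair's order holds: the methoxy member has the lower barrier at B3LYP/def2-SVP and at B3LYP-D3(BJ)/def2-SVP.

How often such an estimate holds was counted on some computed cases of the class; for further cases it may hold less often.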